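Look at what is on the board: `FC(F)(F)c1ccc([N:2]=[N+:9]=[N-:1])cc1.O=C1OC(=O)[CH:8]=[CH:3]1>>O=C1OC(=O)[C@H:8]2[N:1]=[N:9][N:2](c3ccc(C(F)(F)F)cc3)[C@@H:3]12`. Start with the neighbours of the reacting atoms. N2 carries a benzene ring, and that ring has a trifluoromethyl group in the para position. N1 is the terminal nitrogen of the azide and carries no substituent, while N9 stands between the two. On the other partner, C3 and C8 are the alkene carbons. Each has one hydrogen, and each is joined to a carbonyl carbon of a five-membered anhydride ring.

As drawn, from left to right, this step is a 1,3-dipolar cycloaddition of an azide to an alkene.

What has to change? Two bonds form: N2-C3 and N1-C8. The new ring has five members: N1, N9, N2, C3 and C8. C3-C8 drops to a single bond, and N2-N9 drops to a single bond.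

Now, what do you mean when you say "the barrier" of this step? From which starting point do you count it? And how far does the number move when you change the method? To answer, you need a convention: energies are given in electronic energy at ωB97M-V/def2-TZVP//B3LYP-D3(BJ)/def2-SVP in the gas phase and a barrier is counted from the separated molecules, unless something else is named.

Take the separated molecules as your zero. The calculation gives this step a barrier that comes to 17.2 kcal/mol above the separated molecules, in electronic energy at ωB97M-V/def2-TZVP//B3LYP-D3(BJ)/def2-SVP in the gas phase.

Move the starting point, and the same saddle point has a barrier that comes to 22.3 kcal/mol above the complex of the two partners, in electronic energy at ωB97M-V/def2-TZVP//B3LYP-D3(BJ)/def2-SVP in the gas phase.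

How far apart do the two zeros lie on the level used for the geometries? Counted from the complex of the two partners the barrier in electronic energy at B3LYP-D3(BJ)/def2-SVP in the gas phase is 7.0 kcal/mol higher than counted from the separated molecules. The depth of the complex is no sharp number here: in a double-zeta basis close partners borrow each other's basis functions, and that lowers both the complex and the transition state by a few kcal/mol against the separated molecules.

Now turn to the method. What does each one give you for the same saddle point? On the geometries optimised at B3LYP-D3(BJ)/def2-SVP, the saddle point's and those of the minima on both sides, the barrier in electronic energy above the separated molecules in the gas phase comes to 11.1 kcal/mol at B3LYP-D3(BJ)/def2-SVP, 9.9 kcal/mol at B3LYP-D3(BJ)/6-31G(d), 15.6 kcal/mol at B3LYP-D3(BJ)/def2-TZVP, 14.5 kcal/mol at M06-2X/6-31G(d) and 17.2 kcal/mol at ωB97M-V/def2-TZVP.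

Take the shifts one at a time. Set against B3LYP-D3(BJ)/def2-SVP, B3LYP-D3(BJ)/6-31G(d)//B3LYP-D3(BJ)/def2-SVP lowers the barrier, counted from the separated molecules, by 1.2 kcal/mol; both barriers are in electronic energy in the gas phase. Next comes the second comparison: set against B3LYP-D3(BJ)/def2-SVP, B3LYP-D3(BJ)/def2-TZVP//B3LYP-D3(BJ)/def2-SVP raises the barrier, counted from the separated molecules, by 4.5 kcal/mol; both barriers are in electronic energy in the gas phase. And the third one, with a new functional: set against B3LYP-D3(BJ)/def2-SVP, M06-2X/6-31G(d)//B3LYP-D3(BJ)/def2-SVP raises the barrier, counted from the separated molecules, by 3.4 kcal/mol; both barriers are in electronic energy in the gas phase.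

Where does the path end, then? It ends at `O=C1OC(=O)[C@H]2[C@@H]1N=NN2c1ccc(C(F)(F)F)cc1`, where the new ring is fused to the anhydride ring. The step has a reaction energy of -15.1 kcal/mol between the minima at the two ends of the path, in electronic energy at B3LYP-D3(BJ)/def2-SVP in the gas phase. The same step has a reaction energy of -18.9 kcal/mol between the minima at the two ends of the path, in electronic energy at ωB97M-V/def2-TZVP//B3LYP-D3(BJ)/def2-SVP in the gas phase.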